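Seeing `CCC(=O)[N-:6][N+:9](C)=[CH2:3].CS[C:1]#[CH:4]>>CCC(=O)[N:6]1[N:9](C)[CH2:3][C:1](SC)=[CH:4]1`, the forecaster reasoned that C3 should be the electrophilic end of the dipole and that N6 should be its nucleophilic end.

What exactly is drawn? The step drawn here, read from left to right, is a 1,3-dipolar cycloaddition of an azomethine imine to an alkyne. Partner A is `[CH2:3]=[N+:9](C)[N-:6]C(=O)CC`, which bears C3, N6 and N9, and partner B is `[CH:4]#[C:1]SC`, which bears C1 and C4. In partner A, N6 carries the propanoyl group and a formal negative charge, while N9 carries a methyl group and a formal positive charge. C3 is the methylene carbon, double-bonded to N9. In partner B, C1 carries the methylthio group and C4 is the terminal alkyne carbon. The product is a five-membered ring. C3-C1 and N6-C4 are the bonds that form; C3-N9 drops to a single bond, and the triple bond C1-C4 becomes a double bond.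

How high should the barrier be? The forecaster reasoned that the sulfur on C1 would push electron density onto C4 and leave C1 comparatively poor. It reasoned that C3 would be better matched with C4 than with C1, so a barrier somewhat above that of a well-matched addition should result.

Which of the two new bonds should be the shorter one at the transition state? The forecaster reasoned that C3 would be the most reactive site of the dipole, and it expected C3-C1 to lead. It thought that the charge on N6 would be delocalized into the neighbouring carbonyl, so N6-C4 should lag and be the longer bond.

Where on the path should the transition state lie? The forecaster reasoned that two new sigma bonds would be gained at the cost of one pi bond each, and it pictured the transition state midway along the path.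

Now the calculation, and energy comes first. The setting, unless another is named: electronic energy, ωB97M-V/def2-TZVP//B3LYP-D3(BJ)/def2-SVP, the gas phase, with a barrier measured from the complex of the two partners.

What do the two partners pay to reach the saddle point? The electronic distortion energy of partner A at B3LYP-D3(BJ)/def2-SVP in the gas phase, 10.9 kcal/mol, is larger than that of partner B, 7.7 kcal/mol. Against that cost stands an electronic interaction energy of -13.3 kcal/mol between the two distorted partners at the transition state at B3LYP-D3(BJ)/def2-SVP in the gas phase. The 10.9 kcal/mol of electronic energy to distort partner A, the 7.7 kcal/mol of electronic energy to distort partner B and the electronic interaction energy of -13.3 kcal/mol between them add up to the barrier of 5.3 kcal/mol in electronic energy above the separated molecules at B3LYP-D3(BJ)/def2-SVP in the gas phase.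

How high is the climb from the complex? The calculation arrives at a barrier of 10.5 kcal/mol at ωB97M-V/def2-TZVP//B3LYP-D3(BJ)/def2-SVP in the gas phase, in electronic energy, above the complex of the two partners. The blind forecast of 22.0 kcal/mol for the barrier in electronic energy above the complex of the two partners at ωB97M-V/def2-TZVP//B3LYP-D3(BJ)/def2-SVP in the gas phase proved 11.5 kcal/mol too high. The step as a whole comes with a reaction energy of -61.2 kcal/mol at ωB97M-V/def2-TZVP//B3LYP-D3(BJ)/def2-SVP in the gas phase, in electronic energy, between the minima at the two ends of the path.

How far apart are the reacting atoms at the saddle point? The optimised structure has C3-C1 at 2.36 Å at the transition state. The forecast of 2.20 Å for C3-C1 proved 0.16 Å too short. On the nitrogen side stands N6-C4 at 2.23 Å. The forecast of 2.50 Å for N6-C4 proved 0.27 Å too long. For scale, the path has C3-C1 at 1.52 Å at the product end of the path and N6-C4 at 1.41 Å.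

Which way does electron density pass between the partners? The frontier orbitals come first: the gap from the HOMO of partner B to the LUMO of partner A at B3LYP-D3(BJ)/def2-SVP, 4.5 eV, is smaller than the gap from the HOMO of partner A to the LUMO of partner B at B3LYP-D3(BJ)/def2-SVP, 5.9 eV. By bond order is meant the Wiberg bond order in the IAO basis, by charge the IAO charge, at B3LYP-D3(BJ)/def2-SVP. In these terms partner A has given up 0.08 e of charge at the transition state, and partner B has taken up 0.08 e of charge at the transition state. On N6 the calculation has a charge of -0.39 e on N6 at the reactant end of the path, beside a charge of -0.30 e on N6 at the transition state.

How far have the bonds come at the saddle point? The two new bonds show a bond order of 0.24 for C3-C1 and a bond order of 0.27 for N6-C4. Beside them stand a bond order of 1.48 for C3-N9 and a bond order of 2.46 for C1-C4. C3-C1 has covered 24% of the way to its product bond order, and N6-C4 has covered 25% of the way to its product bond order. N6-C4 and C3-C1 are about equally far along at the transition state, and the step has a synchronicity of 0.98 at the transition state. The path runs in one stage. On average the two forming bonds stand at 24% of their change in bond order at the transition state. The blind forecast that the transition state would be central does not hold: this is an early transition state.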